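Looking at `Brc1ccc(/[CH:3]=[CH:4]/[CH2:1][O:8][C:7]#[N:9])cc1` and `Brc1ccc([C@@H:3]([N:9]=[C:7]=[O:8])[CH:4]=[CH2:1])cc1` side by side on the board, the forecaster thought at once of a cyclic shift of the cyanate group across the allyl unit. Let us fix what the drawings themselves say. The cyanate group hangs on C1 through O8. C3 carries the bromophenyl ring. In the product the nitrogen sits on C3 and the vinyl end is C1. N9-C3 forms and O8-C1 breaks. The reacting atoms C3, C4, C1, O8, C7 and N9 close a ring of six atoms at the transition state.

From there the forecaster reasoned that the isocyanate should be the more stable arrangement, so that the step should run strongly downhill and the barrier should be kept down accordingly. The forecaster argued that the bromophenyl ring on C3 could spread positive charge as the oxygen leaves C1, and that the cyanate fragment could carry the matching negative charge as a good leaving anion. To the forecaster that would mean a charge-separated saddle point, in which the breaking bond would already be much stretched while the new bond would still be far from made. The forecaster judged that the lost aryl conjugation would be a small cost, which it thought would be offset by benzylic stabilisation at C3. The forecaster concluded that the geometry should sit early on the path, closer to the reactant than to the product, because it pictured the forming bond trailing the breaking one.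

Now we walk through what the calculation has, beginning with geometry. For the nitrogen end, the optimised saddle point has N9-C3 at 2.52 Å at the transition state, against N9-C3 at 1.45 Å at the product end of the path. On that distance, the blind forecast of 2.45 Å for N9-C3 at the transition state was 0.07 Å too short, which counts as a hit. At the oxygen end we start with O8-C1 at 1.48 Å at the reactant end of the path, and the saddle point shows O8-C1 at 2.10 Å at the transition state. The forecast of 1.92 Å for O8-C1 was 0.18 Å too short.

The motion over the top comes next. The saddle point carries a single imaginary frequency of 228i cm-1, and within that mode O8-C1 makes up 69% of the stretching of the two forming and breaking bonds in the imaginary mode.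

Lengths alone do not tell us how far the bonding has changed, and for that we need a convention: by bond order is meant the Wiberg bond order in the IAO basis, by charge the IAO charge, at B3LYP-D3(BJ)/def2-SVP. With it, O8-C1 has made 65% of its change in bond order at the transition state, whereas N9-C3 has made 15% of its change in bond order. The allyl carbons show a C1-C4 bond order of 1.47 and a C4-C3 bond order of 1.46. We can add that on average the two forming and breaking bonds stand at 40% of their change in bond order. Where on the path does that put the saddle point? Here the blind forecast that the transition state would be early does not hold: the transition state is central.

What remains is the height of the climb. One more convention goes on the board: barriers are counted from the minimum at the reactant end of the path; unless something else is named they are given in electronic energy, in the gas phase, at ωB97M-V/def2-TZVP//B3LYP-D3(BJ)/def2-SVP. Between its two ends the path has a reaction energy of -23.5 kcal/mol in electronic energy between the minima at the two ends of the path at ωB97M-V/def2-TZVP//B3LYP-D3(BJ)/def2-SVP in the gas phase. A continuum of acetonitrile is worth a glance: going from the gas phase to the SMD (solvation model based on density) continuum model of acetonitrile at B3LYP-D3(BJ)/def2-SVP, in electronic energy, lowers the barrier, counted from the reactant at its lowest located minimum, by 2.1 kcal/mol. Across the functionals, with the saddle point and the minima on both sides kept as optimised at B3LYP-D3(BJ)/def2-SVP, the barrier in electronic energy above the minimum at the reactant end of the path in the gas phase comes to 13.0 kcal/mol at B3LYP-D3(BJ)/def2-SVP, 14.6 kcal/mol at B3LYP/6-31G(d), 14.5 kcal/mol at PBE0-D3(BJ)/def2-TZVP, 17.8 kcal/mol at ωB97X-D/def2-TZVP and 18.1 kcal/mol at ωB97M-V/def2-TZVP. For the height, then, the blind forecast of 22.0 kcal/mol for the barrier in electronic energy above the minimum at the reactant end of the path at ωB97M-V/def2-TZVP//B3LYP-D3(BJ)/def2-SVP in the gas phase was 3.9 kcal/mol too high.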